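`C[N+:8](=[CH2:7])[N-:3]C(=O)C(F)(F)F.N#CC[C:1]#[CH:9]>>C[N:8]1[CH2:7][C:1](CC#N)=[CH:9][N:3]1C(=O)C(F)(F)F`

`C[N+:8](=[CH2:7])[N-:3]C(=O)C(F)(F)F.Fc1cccc([C:1]#[CH:9])c1>>C[N:8]1[CH2:7][C:1](c2cccc(F)c2)=[CH:9][N:3]1C(=O)C(F)(F)F`

Read from left to right, both reactions drawn here are of one class: each is a 1,3-dipolar cycloaddition of an azomethine imine to an alkyne.

What stays the same in both reactions is the azomethine imine. In it, N8 carries a methyl group and a positive formal charge, and it is double-bonded to the methylene carbon C7 and single-bonded to N3. N3 carries a negative formal charge and a trifluoroacetyl group. The second partner in each reaction is a terminal alkyne, with a triple bond between C1 and C9, and C9 carries a hydrogen atom.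

In both the cyanomethyl member and the 3-fluorophenyl member, two bonds form: C7-C1 and N3-C9. The drawing shows no bond that breaks. C7-N8 drops to a single bond, and C1-C9 goes from a triple bond to a double bond.

The one group that is changed sits directly on C1, an atom that gains a bond. In the cyanomethyl member, C1 carries a methylene carbon that bears a cyano group. In the 3-fluorophenyl member, C1 carries a benzene ring directly, with fluorine at the meta position of that ring.

Each product is a neutral five-membered ring with two adjacent nitrogen atoms. Its ring atoms run N8, C7, C1, C9, N3, and the changed group stays on C1, one of the two carbons of the ring double bond.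

A gap is called only where it is larger than 1.0 kcal/mol; the zero of both barriers is the separated molecules; electronic energy and the gas phase apply to every barrier here; each structure is the one optimised at B3LYP-D3(BJ)/def2-SVP, whatever the level of its energy.

For the cyanomethyl member the barrier at B3LYP-D3(BJ)/def2-SVP is 5.4 kcal/mol, for the 3-fluorophenyl member it is 7.1 kcal/mol, a gap of 1.7 kcal/mol with the cyanomethyl member as the lower.

At B3LYP-D3(BJ)/def2-TZVP the calculation gives 9.8 kcal/mol for the cyanomethyl member and 11.0 kcal/mol for the 3-fluorophenyl member: the two lie 1.2 kcal/mol apart, and the cyanomethyl member has the lower barrier.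

The cyanomethyl member's barrier moves by +4.4 kcal/mol from B3LYP-D3(BJ)/def2-SVP to B3LYP-D3(BJ)/def2-TZVP, the 3-fluorophenyl member's by +3.9 kcal/mol; the 3-fluorophenyl member's barrier less the cyanomethyl member's makes a gap of +1.7 kcal/mol before the change and of +1.2 kcal/mol after, a move of 0.5 kcal/mol.

Over 99 counted pairs, made of 121 reactions of this class, a gap moves by 0.2 kcal/mol in the median where a barrier moves by 3.6 kcal/mol (sizes alone), and by 0.7 kcal/mol or less in eight pairs of ten; among the 71 pairs with a called gap at B3LYP-D3(BJ)/def2-SVP the order is the same at B3LYP-D3(BJ)/def2-TZVP for 65, the other way round for 1 and too close to call for 5; this pair is one of those counted.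

If a further pair of this class is in question, the gap at B3LYP-D3(BJ)/def2-TZVP is usually found within 0.7 kcal/mol of the gap at B3LYP-D3(BJ)/def2-SVP; a barrier by itself moves by 3.6 kcal/mol in the median, at least twice as far as a gap (0.2 kcal/mol); how true either level is lies outside these numbers.

This pair's own move of the gap, 0.5 kcal/mol, lies within the 0.7 kcal/mol that covers eight cases of ten; and the order stands: the lower barrier is the cyanomethyl member's at B3LYP-D3(BJ)/def2-SVP and at B3LYP-D3(BJ)/def2-TZVP.

How often such an estimate holds was counted on some computed cases of the class; for further cases it may hold less often.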